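Let us begin with what the drawing shows, `C/[N+:3]([CH2-:8])=[CH:7]/C#N.C[C:2]#[CH:6]>>C[N:3]1[CH2:8][C:2](C)=[CH:6][C@@H:7]1C#N`. To fix the names, partner A is `[CH2-:8]/[N+:3](C)=[CH:7]\C#N`, which bears N3, C7 and C8, and partner B is `[CH:6]#[C:2]C`, which bears C2 and C6. In partner A the central N3 bears a methyl group and a formal positive charge. On one side of it sits C8, a methylene end with a formal negative charge; on the other side sits C7, which bears a hydrogen and the cyano group. In partner B the triple bond joins C2, which bears a methyl group, to C6, which bears only a hydrogen.

What has to happen? The product `C[C:2]1=[CH:6][C@H:7](C#N)[N:3](C)[CH2:8]1` is a five-membered ring. C7-C6 forms and C8-C2 forms, so the cyano-bearing carbon meets the unsubstituted alkyne carbon and the methylene end meets the methyl-bearing one. C6-C2 drops to a double bond within the ring, and N3-C7 drops to a single bond.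

The two ends of each partner are differently substituted. How unequal are the two new bonds at the saddle point? In the optimised structure, C7-C6 at the transition state, 2.49 Å, is longer than C8-C2, 2.33 Å. Distances are one gauge; how far has the bonding itself come? For that we need a convention: by bond order is meant the Wiberg bond order in the IAO basis, by charge the IAO charge, at B3LYP-D3(BJ)/def2-SVP. By that gauge, the bond order of C7-C6 at the transition state, 0.22, and that of C8-C2, 0.26, are about the same, and at the transition state, C8-C2 and C7-C6 are about equally far along. Is there any pause along the way? The computed answer is that the path runs in one stage. Where between the two sides does the saddle point lie? We find that on average the two forming bonds stand at 23% of their change in bond order at the transition state, and the saddle point is early. The alkyne itself still shows a C6-C2 bond order of 2.59 at the transition state.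

Now the energies, and again a convention comes in: energies are given in free energy (low modes after Grimme, 1 atm) at ωB97M-V/def2-TZVP//B3LYP-D3(BJ)/def2-SVP in the gas phase, unless something else is named, and a barrier is counted from the separated molecules. What does it cost to bend each partner into shape? Here the electronic distortion energy of partner A at B3LYP-D3(BJ)/def2-SVP in the gas phase, 8.4 kcal/mol, and that of partner B, 8.3 kcal/mol, are about the same. Against that cost stands an electronic interaction energy of -13.4 kcal/mol between the two distorted partners at the transition state at B3LYP-D3(BJ)/def2-SVP in the gas phase. How high is the climb, then? The calculation gives an 18.8 kcal/mol barrier in free energy (low modes after Grimme, 1 atm) above the separated molecules at ωB97M-V/def2-TZVP//B3LYP-D3(BJ)/def2-SVP in the gas phase. And where does the step end? Ring closure comes with a reaction energy in free energy (low modes after Grimme, 1 atm) between the separate, relaxed molecules of the two sides at ωB97M-V/def2-TZVP//B3LYP-D3(BJ)/def2-SVP in the gas phase that comes to -58.5 kcal/mol.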